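`C[C@H:1](c1ccoc1)[OH:5].C1C[C:8](=[O:4])C1`

Right, the drawing. C1 carries a methyl group, a furan ring, the hydroxyl oxygen O5 and the hydrogen H1. O5 carries H5. The other partner is a ketone built on a four-membered ring. Its carbonyl carbon is C8, double-bonded to O4, with a methylene group on each side of C8. Nothing in the drawing has a formal charge.

I write the step out: `C[C@H:1](c1ccoc1)[OH:5].C1C[C:8](=[O:4])C1>>C[C:1](c1ccoc1)=[O:5].C1C[CH:8]([OH:4])C1`

The step drawn here, read from left to right, is an uncatalysed transfer of two hydrogens from an alcohol to a carbonyl group.

Now I count the bonds. H1 goes from C1 to C8. H1-C1 breaks and H1-C8 forms. H5 goes from O5 to O4. O5-H5 breaks and H5-O4 forms. That makes two bonds formed and two broken. C1-O5 rises to a double bond. C8-O4 drops to a single bond. The furan ring and the methyl group keep all their bonds as drawn. Six atoms carry every drawn change: C1, O5, H5, H1, C8 and O4. The alcohol ends as a ketone. The ring ketone ends as an alcohol, and its four-membered ring stays closed.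

I fix my terms now. Energies are given in electronic energy at B3LYP-D3(BJ)/def2-SVP in the gas phase and a barrier is counted from the complex of the two partners, unless something else is named. Also, by bond order is meant the Wiberg bond order in the IAO basis, by charge the IAO charge.

I put my eye on H1 and H5 and on the four bonds that touch them. The point at 25% of the stretch of the path in which the bonds change has an electronic energy at B3LYP-D3(BJ)/def2-SVP in the gas phase of 17.6 kcal/mol above the complex of the two partners, with 1.68 Å for H1-C8 (bond order 0.11), 1.57 Å for H5-O4 (0.13), 1.12 Å for H1-C1 (0.81), 0.98 Å for O5-H5 (0.74).

Where does the transition state lie? The transition state lies at 55% of the stretch of the path in which the bonds change.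

How high is the climb to it? The climb comes out as a 29.8 kcal/mol barrier in electronic energy above the complex of the two partners at B3LYP-D3(BJ)/def2-SVP in the gas phase. Beside it stands a 35.9 kcal/mol barrier in electronic energy above the complex of the two partners at ωB97M-V/def2-TZVP//B3LYP-D3(BJ)/def2-SVP in the gas phase.

How far have the four bonds come at that saddle point? Early or late is judged here by the bond orders: on average the four forming and breaking bonds have come 49% of their way at the transition state (early under 40%, late over 60%), which makes it central; the place on the way, in per cent of the stretch, is a second measure.

What about the two bonds at H1, do they stand level there? H1-C1 and H1-C8 are about equally far along at the transition state.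

And the two bonds at H5? H5-O4 and O5-H5 are about equally far along at the transition state.

Now the two bonds that break, H1-C1 and O5-H5. Do they change together or one after the other? Along the path H1-C1 and O5-H5 change together.

Where does each of them reach the middle of its change? H1-C1 reaches half of its change at 54% of the stretch of the path in which the bonds change, and O5-H5 reaches half of its change at 57% of that stretch.

I note the overall shape as well. Along the path the bonds change in one stage.

I go on to C8 and O4, the atoms that take up H1 and H5. The point at 77% of the stretch of the path in which the bonds change has an electronic energy at B3LYP-D3(BJ)/def2-SVP in the gas phase of 18.3 kcal/mol above the complex of the two partners, with 1.12 Å for H1-C8 (bond order 0.80), 0.99 Å for H5-O4 (0.70), 1.65 Å for H1-C1 (0.12), 1.48 Å for O5-H5 (0.17). From the point at 77% of that stretch the energy has 22.0 kcal/mol yet to fall to the minimum at the product end of the path. The calculation gives a reaction energy that comes to -3.7 kcal/mol in electronic energy between the minima at the two ends of the path at B3LYP-D3(BJ)/def2-SVP in the gas phase.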